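Question: for the loss of methane from `C[C@H]1[N:2]([CH3:1])[C:3]1(C)[CH3:6]`, how high is the barrier at each of the levels applied to the same set of optimised structures, and how far does each stand from the level of the geometries?

Answer. Three bonds carry the step as drawn. C1-H1 breaks, C3-C6 breaks, and C6-H1 forms. H1 starts on the methyl carbon C1 attached to N2. C6 is one of the two methyl groups on the ring carbon C3. The hydrogen passes from C1 to C6, and the methyl group leaves with it as methane, `C`. What remains is `[CH2-:1][N+:2]1=[C:3](C)[C@H]1C`, drawn with a negative formal charge on C1, a positive formal charge on N2, and the three-membered ring kept. N2-C3 rises to a double bond in the drawn product. In labelled form the step is `C[C@H]1[N:2]([CH3:1])[C:3]1(C)[CH3:6]>>C[C@H]1[N+:2]([CH2-:1])=[C:3]1C.[CH4:6]`. At the saddle point the reacting atoms C1, H1, C6, C3 and N2 form a ring of five atoms.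

What does it cost to reach this saddle point, and how does the cost depend on the level chosen? A convention is needed before any energy is named: the level is B3LYP-D3(BJ)/def2-SVP in the gas phase and the energies are given in electronic energy, unless something else is named; a barrier is counted from the minimum at the reactant end of the path. All other levels are single points on the structures optimised there.

For the barriers, with the saddle point and the minima on both sides kept as optimised at B3LYP-D3(BJ)/def2-SVP, the barrier in electronic energy above the minimum at the reactant end of the path in the gas phase comes to 90.9 kcal/mol at B3LYP-D3(BJ)/def2-SVP, 90.8 kcal/mol at B3LYP/def2-SVP, 98.0 kcal/mol at M06-2X/def2-TZVP and 98.8 kcal/mol at ωB97M-V/def2-TZVP.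

The reaction energies belong to the same structures. At the level of the geometries the calculation finds a reaction energy of 54.1 kcal/mol in electronic energy between the minima at the two ends of the path at B3LYP-D3(BJ)/def2-SVP in the gas phase. Next comes a reaction energy of 51.5 kcal/mol in electronic energy between the minima at the two ends of the path at B3LYP/def2-SVP//B3LYP-D3(BJ)/def2-SVP in the gas phase. The third value is a reaction energy of 59.8 kcal/mol in electronic energy between the minima at the two ends of the path at M06-2X/def2-TZVP//B3LYP-D3(BJ)/def2-SVP in the gas phase. The fourth is a reaction energy of 61.8 kcal/mol in electronic energy between the minima at the two ends of the path at ωB97M-V/def2-TZVP//B3LYP-D3(BJ)/def2-SVP in the gas phase.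

Now the shifts of the barrier, in the same order of levels. Set against B3LYP-D3(BJ)/def2-SVP, B3LYP/def2-SVP//B3LYP-D3(BJ)/def2-SVP moves the barrier, counted from the minimum at the reactant end of the path, by 0.1 kcal/mol, which counts as about the same, both in electronic energy in the gas phase. Set against B3LYP-D3(BJ)/def2-SVP, M06-2X/def2-TZVP//B3LYP-D3(BJ)/def2-SVP raises the barrier, counted from the minimum at the reactant end of the path, by 7.1 kcal/mol, both in electronic energy in the gas phase. Set against B3LYP-D3(BJ)/def2-SVP, ωB97M-V/def2-TZVP//B3LYP-D3(BJ)/def2-SVP raises the barrier, counted from the minimum at the reactant end of the path, by 7.9 kcal/mol, both in electronic energy in the gas phase.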